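Question: for the step `[H]/N=[C:2](\[C:5](C)=[NH+:4]/[CH2-:6])[CH2:7]C>>C[C:5](=[C:2]=N)[NH:4][CH2:6][CH2:7]C`, how high is the barrier, how long are the two changing carbon-carbon bonds at the saddle point, and where along the path does that saddle point lie?

The forecaster pictured an ethyl group walking within one molecule. As drawn, the reactant `[H]/N=[C:2](\[C:5](C)=[NH+:4]/[CH2-:6])[CH2:7]C` carries a formal negative charge on the methylene carbon C6 and a formal positive charge on the neighbouring nitrogen N4. C7 is the methylene carbon of the ethyl group on the imine carbon C2. In the product `C[C:5](=[C:2]=N)[NH:4][CH2:6][CH2:7]C` no formal charges remain, and C7 is attached to C6. C6-C7 forms and C7-C2 breaks.

The forecaster reasoned that C7 would be partly bonded to both C2 and C6 while it crossed. It expected the substituents on C7 to flatten on the way. The electrons left on C2 were expected to go into a cumulated double bond with C5, and the charged nitrogen was expected to end as a neutral amine nitrogen.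

On the barrier, the forecaster argued from two sides. It thought the charge-separated reactant should be a costly arrangement, so the conversion to a neutral product should release energy and ease the climb. Against this, it reasoned that moving a saturated carbon between two centres should be costly in itself. The migrating carbon would overlap poorly with both ends, and the cyclic arrangement would set the lone pair on C6 and the breaking bond at an awkward angle. The forecaster assumed that the old bond would have to stretch before the new one could pay anything back. The barrier was therefore expected above that of a proton transfer but below that of a thermal homolysis.

On the geometry, the forecaster expected the breaking bond to be stretched past a normal single bond. It expected the forming bond to be the longer of the two, since the release of energy should leave the new bond only partly developed. Weighing an advanced breaking bond against a still long forming bond, the forecaster judged that the transition state would be central.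

Now the calculation, beginning with the geometry. The old bond starts with C7-C2 measuring 1.52 Å at the reactant end of the path, and the optimised saddle point has C7-C2 measuring 2.10 Å at the transition state. For this breaking bond, the forecast of 2.05 Å for C7-C2 came out 0.05 Å too short, which counts as a hit. The other contact of C7 shows C6-C7 measuring 2.18 Å, on its way to C6-C7 measuring 1.54 Å at the product end of the path. The blind forecast of 2.25 Å for C6-C7 at the transition state came out 0.07 Å too long, which counts as a hit.

The next question is how far the bonding has changed at that geometry. A word on definitions: charges are IAO charges and bond orders are Wiberg bond orders in the IAO basis, at B3LYP-D3(BJ)/def2-SVP. The saddle point carries a C6-C7 bond order of 0.43 at the transition state and a C7-C2 bond order of 0.43. Along the chain that links the two ends there is a C6-N4 bond order of 1.28 and a C5-C2 bond order of 1.46. In terms of progress, C6-C7 has covered 43% of the way to its product bond order, and C7-C2 has covered 56% of the way to its product bond order. The computed path adds that on average the two forming and breaking bonds stand at 50% of their change in bond order, with a synchronicity of 0.87 at the transition state. As to the shape of the path, the path has a single stage. Regarding the place of the saddle point, the blind forecast that the transition state would be central holds: the saddle point is central.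

The charges can be followed on the carbon that receives the ethyl group and on the carbon that moves. C6 goes from -0.33 e on C6 at the reactant end of the path to -0.17 e on C6 at the transition state. C7 goes from -0.25 e on C7 at the reactant end of the path to -0.30 e on C7 at the transition state.

What remains is the energy. By way of convention, what follows is electronic energy at ωB97M-V/def2-TZVP on geometries from B3LYP-D3(BJ)/def2-SVP in the gas phase wherever nothing else is named, with each barrier counted from the minimum at the reactant end of the path. Across the whole step the calculation finds a reaction energy in electronic energy between the minima at the two ends of the path at ωB97M-V/def2-TZVP//B3LYP-D3(BJ)/def2-SVP in the gas phase that comes to -15.8 kcal/mol. The climb to the saddle point comes out as a 51.1 kcal/mol barrier in electronic energy above the minimum at the reactant end of the path at ωB97M-V/def2-TZVP//B3LYP-D3(BJ)/def2-SVP in the gas phase. Set against that number, the blind forecast of 32.0 kcal/mol for the barrier in electronic energy above the minimum at the reactant end of the path at ωB97M-V/def2-TZVP//B3LYP-D3(BJ)/def2-SVP in the gas phase came out 19.1 kcal/mol too low.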